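What sits on the reacting atoms, before anyone trusts a number? In `CC(C)/[CH:9]=[S+:6]/[O-:2]` C9 carries a hydrogen and an isopropyl group and is double-bonded to S6, which bears a formal positive charge. S6 is joined to O2, which bears a formal negative charge. In `C[C:3]#[C:4]Br` the triple bond runs between C3, which carries a methyl group, and C4, which carries the bromine. C9 and O2 are the two ends of the chain, and each must find a partner across the triple bond.

Which carbon goes to which end? Two answers are possible. On one path C9-C3 forms and O2-C4 forms, giving `C[C:3]1=[C:4](Br)[O:2][S:6][C@H:9]1C(C)C`, with the bromo-bearing carbon at oxygen. On the other path C9-C4 forms and O2-C3 forms, giving `C[C:3]1=[C:4](Br)[C@H:9](C(C)C)[S:6][O:2]1`, with the bromo-bearing carbon at carbon. Either way a five-membered ring closes from C9, S6, O2 and the two alkyne carbons.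

Can the structures alone choose between them? The forecaster reasoned that the carbon bearing the bromine would be the one best suited to receive the oxygen end. It reasoned that the isopropyl-bearing C9 should then take the methyl-bearing C3 and stay away from the bromine on C4. The forecaster thought that bromine and oxygen on one carbon would stabilise each other already on the way to the transition state. The forecaster expected that the bromo-bearing carbon at oxygen path would have the lower barrier, and it judged that a clear gap would separate the two barriers.

Energies are given in electronic energy at ωB97M-V/def2-TZVP//B3LYP-D3(BJ)/def2-SVP in the gas phase, unless something else is named, and a barrier is counted from the separated molecules. The blind forecast that the bromo-bearing carbon at oxygen path would have the lower barrier does not hold: the barrier in electronic energy above the separated molecules at ωB97M-V/def2-TZVP//B3LYP-D3(BJ)/def2-SVP in the gas phase on the bromo-bearing carbon at carbon path, 20.1 kcal/mol, is lower than that on the bromo-bearing carbon at oxygen path, 24.1 kcal/mol. On the size of the gap, the blind forecast of 3.0 kcal/mol for the gap by which the bromo-bearing carbon at oxygen path would lie below the other, both barriers taken in electronic energy above the separated molecules at ωB97M-V/def2-TZVP//B3LYP-D3(BJ)/def2-SVP in the gas phase, came out 7.0 kcal/mol too large. What stands between the two barriers, then? The bromo-bearing carbon at carbon path is favoured over the bromo-bearing carbon at oxygen path, of the paths computed, and the barrier in electronic energy above the separated molecules at ωB97M-V/def2-TZVP//B3LYP-D3(BJ)/def2-SVP in the gas phase of the bromo-bearing carbon at carbon path lies 4.0 kcal/mol below that of the bromo-bearing carbon at oxygen path.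

A sceptic still wants to see the two saddle points themselves. How far apart are the atoms that must bond? One saddle point shows lengths of 2.31 Å for C9-C3 and 2.14 Å for O2-C4 at the transition state of the bromo-bearing carbon at oxygen path. The other shows lengths of 2.28 Å for C9-C4 and 2.21 Å for O2-C3 at the transition state of the bromo-bearing carbon at carbon path.

What do those distances mean as bonding? Distances need a companion measure here, and the bond orders are of Wiberg's kind, in the IAO basis, at B3LYP-D3(BJ)/def2-SVP. The mean share of their change in bond order that the two forming bonds have made at the transition state of the bromo-bearing carbon at oxygen path, 28%, and that at the transition state of the bromo-bearing carbon at carbon path, 27%, are about the same.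

Are the two new bonds of each path in balance? The calculation finds a synchronicity of 0.93 at the transition state of the bromo-bearing carbon at oxygen path, and C9-C3 and O2-C4 are about equally far along at the transition state of the bromo-bearing carbon at oxygen path. The other path comes to a synchronicity of 0.88 at the transition state of the bromo-bearing carbon at carbon path.

Where along the path do these saddle points stand? The transition state is early in both paths.

Do the two products differ in energy as well? The reaction energy in electronic energy between the separate, relaxed molecules of the two sides at ωB97M-V/def2-TZVP//B3LYP-D3(BJ)/def2-SVP in the gas phase on the bromo-bearing carbon at carbon path, -59.8 kcal/mol, is lower than that on the bromo-bearing carbon at oxygen path, -55.9 kcal/mol.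

One check remains, with the method that supplied the geometries. The barrier in electronic energy above the separated molecules at B3LYP-D3(BJ)/def2-SVP in the gas phase on the bromo-bearing carbon at carbon path, 9.5 kcal/mol, is lower than that on the bromo-bearing carbon at oxygen path, 14.0 kcal/mol.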